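What could the forecaster see? Only the drawn structures, the list of bonds that change, and the question asked. It saw no energy, no length, no bond order. I start from the same place.

The whole step is `CC[N+:8](=[CH2:4])[O-:2].C[C:5]#[CH:7]>>CC[N:8]1[CH2:4][CH:7]=[C:5](C)[O:2]1`. To fix the names: partner A is `[CH2:4]=[N+:8]([O-:2])CC`, which bears O2, C4 and N8, and partner B is `[CH:7]#[C:5]C`, which bears C5 and C7. I read the drawing. N8 carries an ethyl group, a formal positive charge and a double bond to the methylene carbon C4. O2 sits on N8 with a formal negative charge. On the other molecule, C5 bears a methyl group and C7 bears a hydrogen. C4-C7 forms. O2-C5 forms. The drawn triple bond C7-C5 drops to a double bond. The drawn double bond C4-N8 drops to a single bond. The product `CCN1CC=C(C)O1` is a ring of five atoms, with nitrogen and oxygen as neighbours. No formal charges are left in it.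

Now the forecast. The forecaster reasoned that a small partner with only an ethyl group and hydrogens near the reacting atoms should react without great cost. It thought that bending the linear alkyne would add to the barrier, so the barrier should lie somewhat above that of a related alkene. The forecaster pictured the terminal carbon as the more accessible and more nucleophilic site. The carbon-carbon contact was therefore expected to be the tighter of the two. The carbon-oxygen contact was expected to be the longer one. The forecaster judged that both new bonds would still be stretched beyond their final lengths at the saddle point, and that the ring would not yet be puckered. From this it concluded that the transition state should be early.

I go to the geometry. The reacting atoms form a ring of five atoms at the saddle point. I take the carbon-carbon contact as my starting bond. The optimised structure has a C4-C7 distance of 2.14 Å at the transition state. The forecast of 2.18 Å for C4-C7 was 0.04 Å too long, which counts as a hit. I commit to that and move to the oxygen end. There I find an O2-C5 distance of 2.18 Å. On this second contact: the forecast of 2.38 Å for O2-C5 was 0.20 Å too long. For scale, the finished ring shows a C4-C7 distance of 1.50 Å at the product end of the path and an O2-C5 distance of 1.36 Å.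

How far have the bonds come? I need a convention here: bond orders are Wiberg bond orders in the IAO basis and charges are IAO charges, at B3LYP-D3(BJ)/def2-SVP. With that fixed, C4-C7 has made 37% of its change in bond order at the transition state. Next to it, O2-C5 has made 27% of its change in bond order. Across the pair, the two forming bonds have made 32% of their change in bond order on average. As for where the saddle point lies on the path, the blind forecast that the transition state would be early holds: the transition state is early.

What does it cost to get there? One sentence of bookkeeping: energies are given in electronic energy at ωB97M-V/def2-TZVP//B3LYP-D3(BJ)/def2-SVP in the gas phase, unless something else is named, and a barrier is counted from the complex of the two partners. I split the cost between the partners. In the calculation, the 11.8 kcal/mol of electronic energy to distort partner A, the 10.1 kcal/mol of electronic energy to distort partner B and the electronic interaction energy of -13.1 kcal/mol between them add up to the barrier of 8.8 kcal/mol in electronic energy above the separated molecules at B3LYP-D3(BJ)/def2-SVP in the gas phase. That is one starting point. The other is the complex. The end of the path comes with a reaction energy of -45.6 kcal/mol in electronic energy between the minima at the two ends of the path at ωB97M-V/def2-TZVP//B3LYP-D3(BJ)/def2-SVP in the gas phase. The climb from the complex comes out as an 18.5 kcal/mol barrier in electronic energy above the complex of the two partners at ωB97M-V/def2-TZVP//B3LYP-D3(BJ)/def2-SVP in the gas phase. The blind forecast of 15.0 kcal/mol for the barrier in electronic energy above the complex of the two partners at ωB97M-V/def2-TZVP//B3LYP-D3(BJ)/def2-SVP in the gas phase was 3.5 kcal/mol too low.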